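I start with the nitrone: `C/[CH:1]=[N+:3](/C)[O-:9]`. C1 carries a methyl group and one hydrogen. N3, right beside it, carries a second methyl group and the formal positive charge. O9 bears the formal negative charge and has no other substituent. Now the alkyne: `CC(C)OC[C:8]#[CH:4]`. C4 is the bare end, with only a hydrogen on it. C8 carries the methylene that leads through an ether oxygen to an isopropyl group.

So each partner has two ends, and two pairings are open. I write out one of them: `C/[CH:1]=[N+:3](/C)[O-:9].CC(C)OC[C:8]#[CH:4]>>CC(C)OC[C:8]1=[CH:4][O:9][N:3](C)[C@H:1]1C`. Here C1 bonds to the substituted carbon C8, and O9 bonds to the bare carbon C4. Two bonds form, C1-C8 and O9-C4. I call this the substituted carbon at carbon path. Now the other pairing: `C/[CH:1]=[N+:3](/C)[O-:9].CC(C)OC[C:8]#[CH:4]>>CC(C)OC[C:8]1=[CH:4][C@@H:1](C)[N:3](C)[O:9]1`. Here C1 bonds to the bare carbon C4, and O9 bonds to the substituted carbon C8. Again two bonds form, C1-C4 and O9-C8. This is the substituted carbon at oxygen path. In both, C1-N3 drops to a single bond and C4-C8 drops to a double bond. Either product is a five-membered ring holding C1, N3, O9, C4 and C8.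

What would one expect from the structures alone? The forecaster judged that C1 would be the encumbered end of the dipole. It reasoned that pairing C1 with C8 would force the two substituted ends together and raise the barrier. The slim oxygen O9 should reach C8 with no such penalty. The forecaster assumed that the alkoxymethyl group would only weakly polarize the triple bond. It reasoned that O9 would seek the carbon better able to carry partial positive character, and that this carbon would be C8. The forecaster argued that both effects would point the same way. The forecaster expected that the substituted carbon at oxygen path would have the lower barrier.

Here the level is ωB97M-V/def2-TZVP//B3LYP-D3(BJ)/def2-SVP in the gas phase, energies are told in electronic energy and a barrier is measured from the separated molecules, save where something else is named. For the two barriers, the blind forecast that the substituted carbon at oxygen path would have the lower barrier does not hold: the barrier in electronic energy above the separated molecules at ωB97M-V/def2-TZVP//B3LYP-D3(BJ)/def2-SVP in the gas phase on the substituted carbon at oxygen path, 12.9 kcal/mol, and that on the substituted carbon at carbon path, 12.8 kcal/mol, are about the same.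

Now I walk to each saddle point. In either path the reacting atoms form a ring of five atoms at the transition state. I take the substituted carbon at carbon path. The optimised structure has 2.21 Å for C1-C8 and 2.10 Å for O9-C4 at the transition state of the substituted carbon at carbon path. Its rival has 2.17 Å for C1-C4 and 2.18 Å for O9-C8 at the transition state of the substituted carbon at oxygen path.

Now the gap between the barriers. In the calculation, the barrier in electronic energy above the separated molecules at ωB97M-V/def2-TZVP//B3LYP-D3(BJ)/def2-SVP in the gas phase of the substituted carbon at carbon path and that of the substituted carbon at oxygen path lie 0.1 kcal/mol apart, which counts as about the same. The substituted carbon at carbon path and the substituted carbon at oxygen path lie too close to name a winner. I commit to that and turn to the electrons.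

The charges are IAO charges and the bond orders are of Wiberg's kind, in the IAO basis, at B3LYP-D3(BJ)/def2-SVP. How far have the new bonds come on the substituted carbon at carbon path? C1-C8 and O9-C4 are about equally far along at the transition state of the substituted carbon at carbon path. And where do the saddle points stand on their paths? The transition state is early in both paths.

Now the atoms of the dipole. I begin with C1. The charge on C1 at the transition state of the substituted carbon at oxygen path, -0.02 e, and that at the transition state of the substituted carbon at carbon path, -0.02 e, are about the same. O9 comes next. The charge on O9 at the transition state of the substituted carbon at carbon path, -0.43 e, is more positive than that at the transition state of the substituted carbon at oxygen path, -0.46 e.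

The alkyne carbons remain, and I read them path by path. The calculation shows a charge of -0.13 e on C8 at the transition state of the substituted carbon at carbon path and a charge of -0.16 e on C4. The rival saddle point has a charge of -0.28 e on C4 at the transition state of the substituted carbon at oxygen path and a charge of 0.01 e on C8.

I go on to the products. The ether side chain stays on C8 in each. In one ring O9 is joined to C4, and in the other it is joined to C8. The reaction energy in electronic energy between the separate, relaxed molecules of the two sides at ωB97M-V/def2-TZVP//B3LYP-D3(BJ)/def2-SVP in the gas phase on the substituted carbon at oxygen path, -50.9 kcal/mol, and that on the substituted carbon at carbon path, -50.0 kcal/mol, are about the same.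

One last pair of barriers is left to read. The barrier in electronic energy above the separated molecules at B3LYP-D3(BJ)/def2-SVP in the gas phase on the substituted carbon at oxygen path, 7.6 kcal/mol, and that on the substituted carbon at carbon path, 7.3 kcal/mol, are about the same.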